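`CCC[C:1]#[N+:5][CH-:2][C:4](CC)=[O:7]`

C1 carries a propyl group and is joined to N5 by a triple bond. N5 bears the formal positive charge. Its other neighbour, C2, bears the formal negative charge and one hydrogen, and is joined to C4, a carbonyl carbon that carries an ethyl group and the oxygen O7. The reaction as drawn is `CCC[C:1]#[N+:5][CH-:2][C:4](CC)=[O:7]>>CCC[c:1]1[n:5][cH:2][c:4](CC)[o:7]1`. As drawn, from left to right, this step is a ring closure of a C-acyl nitrile ylide to an oxazole. The product as drawn holds a five-membered ring. One new bond, C1-O7, closes it, and in the same drawing C1-N5 drops to a double bond and C4-O7 drops to a single bond while C2-C4 rises to a double bond. How high is the barrier to that closure, how much does the number differ from one level of theory to another, and what reaction energy does each level give?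

The saddle point and the minima on both sides were optimised at B3LYP-D3(BJ)/def2-SVP, and each other level below is a single point on those structures. The level is B3LYP-D3(BJ)/def2-SVP in the gas phase, the energies are given in electronic energy and a barrier is counted from the reactant at its lowest located minimum, unless something else is named. For this ring closure the calculation finds a 3.3 kcal/mol barrier at B3LYP-D3(BJ)/def2-SVP in the gas phase, in electronic energy, above the reactant at its lowest located minimum. The first single point on those structures gives a 3.0 kcal/mol barrier at M06-2X/6-31G(d)//B3LYP-D3(BJ)/def2-SVP in the gas phase, in electronic energy, above the reactant at its lowest located minimum. The second comes to a 2.6 kcal/mol barrier at M06-2X/def2-TZVP//B3LYP-D3(BJ)/def2-SVP in the gas phase, in electronic energy, above the reactant at its lowest located minimum. The third yields a 2.5 kcal/mol barrier at PBE0-D3(BJ)/def2-TZVP//B3LYP-D3(BJ)/def2-SVP in the gas phase, in electronic energy, above the reactant at its lowest located minimum. The fourth shows a 3.0 kcal/mol barrier at ωB97X-D/def2-SVP//B3LYP-D3(BJ)/def2-SVP in the gas phase, in electronic energy, above the reactant at its lowest located minimum.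

Now the two ends of the step, taken in the same order of levels. Between the open chain and the oxazole, the calculation has a -37.8 kcal/mol reaction energy at B3LYP-D3(BJ)/def2-SVP in the gas phase, in electronic energy, between the reactant and the product, each at its lowest located minimum. The first single point gives a -47.8 kcal/mol reaction energy at M06-2X/6-31G(d)//B3LYP-D3(BJ)/def2-SVP in the gas phase, in electronic energy, between the reactant and the product, each at its lowest located minimum. The second comes to a -45.1 kcal/mol reaction energy at M06-2X/def2-TZVP//B3LYP-D3(BJ)/def2-SVP in the gas phase, in electronic energy, between the reactant and the product, each at its lowest located minimum. The third yields a -44.0 kcal/mol reaction energy at PBE0-D3(BJ)/def2-TZVP//B3LYP-D3(BJ)/def2-SVP in the gas phase, in electronic energy, between the reactant and the product, each at its lowest located minimum. The fourth shows a -45.0 kcal/mol reaction energy at ωB97X-D/def2-SVP//B3LYP-D3(BJ)/def2-SVP in the gas phase, in electronic energy, between the reactant and the product, each at its lowest located minimum.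

How far does each single point stand from the level at which the structures were optimised? This question concerns the barrier alone, and it is answered here for this one saddle point. For the first single point, from B3LYP-D3(BJ)/def2-SVP to M06-2X/6-31G(d)//B3LYP-D3(BJ)/def2-SVP the barrier, counted from the reactant at its lowest located minimum, moves by 0.3 kcal/mol: the two values count as about the same; both barriers are in electronic energy in the gas phase. For the second, from B3LYP-D3(BJ)/def2-SVP to M06-2X/def2-TZVP//B3LYP-D3(BJ)/def2-SVP the barrier, counted from the reactant at its lowest located minimum, moves by 0.7 kcal/mol: the two values count as about the same; both barriers are in electronic energy in the gas phase. For the third, from B3LYP-D3(BJ)/def2-SVP to PBE0-D3(BJ)/def2-TZVP//B3LYP-D3(BJ)/def2-SVP the barrier, counted from the reactant at its lowest located minimum, moves by 0.8 kcal/mol: the two values count as about the same; both barriers are in electronic energy in the gas phase. For the fourth, from B3LYP-D3(BJ)/def2-SVP to ωB97X-D/def2-SVP//B3LYP-D3(BJ)/def2-SVP the barrier, counted from the reactant at its lowest located minimum, moves by 0.3 kcal/mol: the two values count as about the same; both barriers are in electronic energy in the gas phase.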